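Which bonds have to be made, and which broken, in `C[c:5]1[cH:2][cH:4]c(=O)o[cH:9]1.c1coc([C:1]#[CH:3])c1>>C[C:5]1=[CH:2][C@H:4]2C(=O)O[C@@H:9]1[CH:3]=[C:1]2c1ccco1`? As drawn, from left to right, this step is a Diels-Alder reaction of a 2-pyrone with an alkyne. Two bonds form, C4-C1 and C9-C3, and none breaks as drawn. All the other changes are changes of order between atoms that stay bonded.

What are the two molecules? The pyrone is a six-membered ring of five carbons and one oxygen. Going round from the ring oxygen, there is C9 with a hydrogen, C5 with a methyl group, C2 and C4 with a hydrogen each, and then the carbonyl carbon, which is bonded to the ring oxygen. Written with localised bonds, C5-C9 and C4-C2 are the double bonds of the ring, and C2-C5 is the single bond between them. C9, C5, C2 and C4 thus make a chain of four carbons. The alkyne has a triple bond between C1 and C3. C1 carries a furan ring and C3 carries a hydrogen.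

Which end of the chain bonds to which end of the alkyne? C4, next to the carbonyl carbon, bonds to C1, the carbon with the furan ring. C9, next to the ring oxygen, bonds to C3, the carbon with the hydrogen.

What becomes of the multiple bonds? C5-C9 drops to a single bond. C4-C2 drops to a single bond. C2-C5 rises to a double bond. The triple bond C1-C3 of the alkyne stands as a double bond in the product.

What is new in the product? A six-membered ring of carbons runs through C4, C1, C3, C9, C5 and C2. C4 and C9 each keep their hydrogen and are now linked in three ways: through C2 and C5, through C1 and C3, and through the carbonyl carbon and the ring oxygen. The methyl group stays on C5 and the furan ring on C1.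

Both barriers count from the separated molecules, at B3LYP-D3(BJ)/def2-SVP, with geometries and harmonic frequencies of that level, as ideal gases at 298.15 K and 1 atm each; in this class two molecules meet at the saddle point. The Gibbs free energy of activation is the electronic barrier plus the changes in zero-point energy and thermal enthalpy, plus the entropy term, which is minus the temperature times the change in entropy. This reaction's barrier: 16.1 kcal/mol in electronic energy, 28.1 kcal/mol in free energy; the correction is +12.0 kcal/mol. Two molecules become one unit at the saddle point, so free motion turns into vibration: the entropy term alone comes to +11.9 kcal/mol. Over 157 counted reactions of the class: a median of +13.5 kcal/mol, +12.4 kcal/mol to +14.8 kcal/mol for four in five; here it lies under that range. Among these reactions a correction of +13.5 kcal/mol brought the electronic barrier to the one in free energy, within a margin of 1.3 kcal/mol, in at least four cases in five. For this reaction the sum is 29.6 kcal/mol, the computed barrier 28.1 kcal/mol: a gap of 1.5 kcal/mol, outside the margin. On the same geometries the more reliable ωB97M-V/def2-TZVP gives this step an electronic barrier of 25.5 kcal/mol.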